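Start with the groups around the reacting atoms, as you see them drawn in this reaction: `N#Cc1cccc([C:5](=[O:4])[SiH3:3])c1>>N#Cc1cccc([C:5][O:4][SiH3:3])c1`. As drawn, from left to right, this step is a 1,2-shift of silicon from carbon to oxygen in an acylsilane.

What does C5 carry on the left? It has three partners: O4 through a double bond, Si3 through a single bond, and a carbon of the benzene ring through a single bond. So C5 is a carbonyl carbon with silicon directly on it. And Si3? It bears three hydrogens and C5, which makes it a silyl group with no carbon substituent other than C5. O4 is bonded to C5 alone.

Where is the rest of the molecule? The benzene ring carries two substituents, C5 and a cyano group, and one ring carbon lies between the two positions they occupy. You can call that a meta arrangement. The cyano carbon, its nitrogen and the ring atoms carry no labels. No bond among them changes, and they are drawn the same on both sides.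

Which bonds change, then? There are three, all among the labelled atoms. Si3-C5 breaks. Si3-O4 forms. C5-O4 drops to a single bond. No hydrogen moves.

What is new on the right? O4 now bears two single bonds, one to C5 and one to Si3, and Si3 bears O4 and its three hydrogens. C5 bears two bonds, to O4 and to the ring, and no hydrogen: as drawn, it is a divalent carbene carbon.

The geometries come from B3LYP-D3(BJ)/def2-SVP; the barriers, electronic energies in the gas phase, count from the reactant at its lowest located minimum. This step's barrier is 35.8 kcal/mol at B3LYP-D3(BJ)/def2-SVP and 32.3 kcal/mol at B3LYP-D3(BJ)/def2-TZVP: it moves by -3.5 kcal/mol. Eight of ten of the 41 steps of its class computed alike show a move between -3.9 kcal/mol and -3.2 kcal/mol, with a median of -3.6 kcal/mol: this step lies inside that span. The barrier at B3LYP-D3(BJ)/def2-SVP with the class's median added came within 0.4 kcal/mol of the barrier at B3LYP-D3(BJ)/def2-TZVP in eight of ten or more of these steps: allow for as much on a next step of the class. On this step itself 35.8 kcal/mol with the median added gives 32.2 kcal/mol, 0.1 kcal/mol from the 32.3 kcal/mol at B3LYP-D3(BJ)/def2-TZVP: within that allowance; with nothing added the two barriers lie 3.5 kcal/mol apart; this step is one of the 41 steps counted.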